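Start with the ring of six atoms in which the bonds change, and read it off the reaction as drawn: `Cl[c:7]1o[cH:2][cH:3][cH:4]1.Fc1cccc([CH:8]=[O:6])c1>>Fc1cccc([C@@H:8]2[C@:7]3(Cl)O[C@@H:2]([CH:3]=[CH:4]3)[O:6]2)c1`. Go round it with your finger: C7, which bears the chlorine, then C4, C3 and C2 of the five-membered ring, then O6 and C8 of the aldehyde group. What has to change? C7-C8 forms, and C2-O6 forms. C7-C4 drops to a single bond, C3-C2 drops to a single bond, C8-O6 drops to a single bond, and C4-C3 rises to a double bond. As drawn, from left to right, this step is a hetero-Diels-Alder reaction of a diene with a heterodienophile. The saddle point has the exo shape.

So how high is the barrier? And when you quote it, which of its numbers do you mean? Fix the terms first: unless something else is named, barriers are counted from the separated molecules and given in electronic energy, in the gas phase, at ωB97M-V/def2-TZVP//B3LYP-D3(BJ)/def2-SVP. On that count the calculation gives the step a 24.9 kcal/mol barrier at ωB97M-V/def2-TZVP//B3LYP-D3(BJ)/def2-SVP in the gas phase, in electronic energy, above the separated molecules.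

Now walk through the kinds of energy, one at a time. Add the zero-point energy, and you have a 26.0 kcal/mol barrier at ωB97M-V/def2-TZVP//B3LYP-D3(BJ)/def2-SVP in the gas phase, in electronic energy with zero-point energy, above the separated molecules. The next kind gives you a 25.4 kcal/mol barrier at ωB97M-V/def2-TZVP//B3LYP-D3(BJ)/def2-SVP in the gas phase, in enthalpy, above the separated molecules. What about free energy? There you meet a 39.5 kcal/mol barrier at ωB97M-V/def2-TZVP//B3LYP-D3(BJ)/def2-SVP in the gas phase, in free energy (harmonic, 1 atm), above the separated molecules.

What happens to the soft vibrations? The treatment of low modes after Grimme gives each vibration an entropy between that of a harmonic oscillator and that of a free rotor, nearer the rotor the softer the vibration, while zero-point energy and enthalpy stay harmonic. With it the step has a 40.4 kcal/mol barrier at ωB97M-V/def2-TZVP//B3LYP-D3(BJ)/def2-SVP in the gas phase, in free energy (low modes after Grimme, 1 atm), above the separated molecules.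

Next, change the standard state. The harmonic treatment then gives a 37.7 kcal/mol barrier at ωB97M-V/def2-TZVP//B3LYP-D3(BJ)/def2-SVP in the gas phase, in free energy (harmonic, 1 M), above the separated molecules. The Grimme treatment gives a 38.5 kcal/mol barrier at ωB97M-V/def2-TZVP//B3LYP-D3(BJ)/def2-SVP in the gas phase, in free energy (low modes after Grimme, 1 M), above the separated molecules.

From where do you count? The two molecules can also start from the complex that they form. Take that complex as your zero, and the step has a 29.8 kcal/mol barrier at ωB97M-V/def2-TZVP//B3LYP-D3(BJ)/def2-SVP in the gas phase, in electronic energy, above the complex of the two partners. Switch the kind of energy once more, and you meet a 32.2 kcal/mol barrier at ωB97M-V/def2-TZVP//B3LYP-D3(BJ)/def2-SVP in the gas phase, in free energy (low modes after Grimme, 1 atm), above the complex of the two partners.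

How far apart do the two zeros lie? Counted from the complex of the two partners the barrier in electronic energy at B3LYP-D3(BJ)/def2-SVP in the gas phase is 7.3 kcal/mol higher than counted from the separated molecules. One caution: in a basis of this size each partner borrows the other's basis functions once the two are close, which lowers the complex and the transition state by a few kcal/mol against the separated molecules (basis-set superposition).

Where does the step lead? The path ends with a 14.5 kcal/mol reaction energy at B3LYP-D3(BJ)/def2-SVP in the gas phase, in electronic energy, between the minima at the two ends of the path. The calculation also assigns it a 6.7 kcal/mol reaction energy at ωB97M-V/def2-TZVP//B3LYP-D3(BJ)/def2-SVP in the gas phase, in electronic energy, between the minima at the two ends of the path.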